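Notes to self on this sulfur step: `COC[C:1]#[C:5][CH2:6][S:9][CH:3]=[CH2:8]>>COC[C:1]([CH2:8][CH:3]=[S:9])=[C:5]=[CH2:6]`. Reading the left side first. C1 carries the methoxymethyl group and is triple-bonded to C5. C5 is joined to the methylene carbon C6, and C6 is bonded to the sulfur S9. S9 also holds the vinyl group, with C3 next to sulfur and C8 as its terminal methylene. On the right side C1 is bonded to C8, C3 is doubly bonded to S9, and C1, C5 and C6 form a cumulated chain that ends in a methylene.

As drawn, from left to right, this step is a propargyl Claisen-type [3,3]-sigmatropic rearrangement to an allene.

C8-C1 forms and S9-C6 breaks. Around them, C3-S9 rises to a double bond, C6-C5 rises to a double bond, and C8-C3 drops to a single bond. C5-C1 drops from triple to double. At the transition state the reacting atoms form a ring of six atoms.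

The forecaster reasoned that the linear alkyne must bend on the way up. It reasoned that the long and weak bond to sulfur would bring the barrier below that of an oxygen chain. The forecaster judged the methoxymethyl group on C1 a remote spectator. On the reaction energy the forecaster reasoned that the bookkeeping would be less favourable than with oxygen. It reasoned that a carbon-sulfur single bond and a carbon-carbon pi bond would be traded for a carbon-carbon single bond and a carbon-sulfur pi bond. It expected the stronger new sigma bond to be offset by the weak thioaldehyde pi bond and by the allene. The forecaster concluded that the step would land close to thermoneutral and slightly downhill.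

Now the numbers. The setting, unless another is named: electronic energy, ωB97M-V/def2-TZVP//B3LYP-D3(BJ)/def2-SVP, the gas phase, with a barrier measured from the reactant at its lowest located minimum.

The climb comes out as a 26.1 kcal/mol barrier above the reactant at its lowest located minimum, in electronic energy at ωB97M-V/def2-TZVP//B3LYP-D3(BJ)/def2-SVP in the gas phase. The blind forecast of 27.0 kcal/mol for the barrier in electronic energy above the reactant at its lowest located minimum at ωB97M-V/def2-TZVP//B3LYP-D3(BJ)/def2-SVP in the gas phase turned out 0.9 kcal/mol too high, which counts as a hit.

How far does that height depend on the method?

Level after level on the same structures (the saddle point and the minima on both sides, from B3LYP-D3(BJ)/def2-SVP), the barrier in electronic energy above the reactant at its lowest located minimum in the gas phase reads 19.5 kcal/mol at B3LYP-D3(BJ)/def2-SVP, 23.5 kcal/mol at M06-2X/6-311+G(d,p), 24.9 kcal/mol at ωB97X-D/def2-SVP and 26.1 kcal/mol at ωB97M-V/def2-TZVP. With B3LYP-D3(BJ)/def2-SVP as the reference, M06-2X/6-311+G(d,p)//B3LYP-D3(BJ)/def2-SVP gives a barrier, counted from the reactant at its lowest located minimum, that is 4.0 kcal/mol higher, in electronic energy in the gas phase. Next, with B3LYP-D3(BJ)/def2-SVP as the reference, ωB97X-D/def2-SVP//B3LYP-D3(BJ)/def2-SVP gives a barrier, counted from the reactant at its lowest located minimum, that is 5.4 kcal/mol higher, in electronic energy in the gas phase.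

Solvent comes last. The barrier, counted from the reactant at its lowest located minimum, moves by 0.2 kcal/mol on the way from the gas phase into a conductor-like polarizable continuum model of acetonitrile, at B3LYP-D3(BJ)/def2-SVP, in electronic energy: the two values count as about the same. Next, the barrier, counted from the reactant at its lowest located minimum, moves by 0.1 kcal/mol on the way from the gas phase into the SMD (solvation model based on density) continuum model of acetonitrile, at B3LYP-D3(BJ)/def2-SVP, in electronic energy: the two values count as about the same. Then, the barrier, counted from the reactant at its lowest located minimum, moves by 0.1 kcal/mol on the way from the gas phase into a conductor-like polarizable continuum model of toluene, at B3LYP-D3(BJ)/def2-SVP, in electronic energy: the two values count as about the same. And the barrier, counted from the reactant at its lowest located minimum, moves by 0.1 kcal/mol on the way from the gas phase into the SMD (solvation model based on density) continuum model of toluene, at B3LYP-D3(BJ)/def2-SVP, in electronic energy: the two values count as about the same.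

Where does the step lead?

The path shows a reaction energy of -9.5 kcal/mol between the minima at the two ends of the path, in electronic energy at B3LYP-D3(BJ)/def2-SVP in the gas phase. It also shows a reaction energy of -6.1 kcal/mol between the minima at the two ends of the path, in electronic energy at ωB97M-V/def2-TZVP//B3LYP-D3(BJ)/def2-SVP in the gas phase. The calculation adds a reaction energy of -5.3 kcal/mol between the reactant and the product, each at its lowest located minimum, in electronic energy at ωB97M-V/def2-TZVP//B3LYP-D3(BJ)/def2-SVP in the gas phase. The blind forecast of -2.0 kcal/mol for the reaction energy in electronic energy between the reactant and the product, each at its lowest located minimum at ωB97M-V/def2-TZVP//B3LYP-D3(BJ)/def2-SVP in the gas phase turned out 3.3 kcal/mol too high.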